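Notes for later, to rebuild this step from the drawing alone.

Bonds to make and break in `CO[C:7](=[S:5])[O:6][c:1]1ccc(OC(C)C)cc1>>CO[C:7]([S:5][c:1]1ccc(OC(C)C)cc1)=[O:6]`: C1-S5 forms and C1-O6 breaks. The step drawn here, read from left to right, is a 1,3 shift of an aryl group from oxygen to sulfur in O-aryl thiono compounds. Reading the two sides atom by atom, C7 keeps its methoxy group and stays attached to both O6 and S5 on either side of the arrow. What changes at C7 is the position of the double bond: O6-C7 rises to a double bond, and C7-S5 drops to a single bond. The six-membered aryl ring keeps its isopropoxy group, which stands across the ring from the carbon that changes partner. S5 sits two bonds from O6 through C7, so S5 is the atom that takes over C1.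

Questions to keep open. How high is the saddle point that connects these two structures? What happens to that number at other levels? And where does the product lie against the reactant?

The saddle point and the minima on both sides were optimised at B3LYP-D3(BJ)/def2-SVP, the geometry's own level. Each other level here is a single point on those structures. The setting, unless another is named: electronic energy, B3LYP-D3(BJ)/def2-SVP, the gas phase, with a barrier measured from the reactant at its lowest located minimum.

Shifts first, one level at a time. To begin with, with B3LYP-D3(BJ)/def2-SVP as the reference, M06-2X/def2-TZVP//B3LYP-D3(BJ)/def2-SVP gives a barrier, counted from the reactant at its lowest located minimum, that is 4.3 kcal/mol higher, in electronic energy in the gas phase. For the remaining level, with B3LYP-D3(BJ)/def2-SVP as the reference, ωB97X-D/def2-SVP//B3LYP-D3(BJ)/def2-SVP gives a barrier, counted from the reactant at its lowest located minimum, that is 4.4 kcal/mol higher, in electronic energy in the gas phase.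

Now the barriers themselves, in the same order of levels. One set of structures, the saddle point and the minima on both sides as optimised at B3LYP-D3(BJ)/def2-SVP, gives a barrier in electronic energy above the reactant at its lowest located minimum in the gas phase of 46.2 kcal/mol at B3LYP-D3(BJ)/def2-SVP, 50.5 kcal/mol at M06-2X/def2-TZVP and 50.6 kcal/mol at ωB97X-D/def2-SVP.

Now the two ends of the path, product against reactant. At the geometry's own level the calculation has a reaction energy that comes to -13.7 kcal/mol between the reactant and the product, each at its lowest located minimum, in electronic energy at B3LYP-D3(BJ)/def2-SVP in the gas phase. Next comes a reaction energy that comes to -14.3 kcal/mol between the reactant and the product, each at its lowest located minimum, in electronic energy at M06-2X/def2-TZVP//B3LYP-D3(BJ)/def2-SVP in the gas phase. The third entry in my notes is a reaction energy that comes to -13.6 kcal/mol between the reactant and the product, each at its lowest located minimum, in electronic energy at ωB97X-D/def2-SVP//B3LYP-D3(BJ)/def2-SVP in the gas phase.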